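What sits on the reacting atoms? The reaction as drawn is `CO[C:5](=[CH2:6])[CH2:8][O:3][C:2](N(C)C)=[S:4]>>CO[C:5]([CH2:6][S:4][C:2](N(C)C)=[O:3])=[CH2:8]`. C5 carries a methoxy group. C6 and C8, its two carbon neighbours, are methylene carbons with two hydrogens each. C2 carries a dimethylamino group.

How are these atoms joined in each molecule? In the reactant, C6 is doubly bonded to C5, and C8 links C5 to O3. O3 links C8 to C2, and S4 is doubly bonded to C2 and has no other neighbour. In the product, S4 links C2 to C6, and O3 is doubly bonded to C2 and has no other neighbour. C5 is now doubly bonded to C8. The methoxy group stays on C5 and the dimethylamino group stays on C2.

The step drawn here, read from left to right, is a concerted [3,3] rearrangement of an O-allylic thiono compound to the S-allylic thiolo compound.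

Which bonds are made and which are lost? One bond forms: S4-C6 joins the sulfur to the methylene carbon C6. One bond breaks: O3-C8 separates the oxygen from the methylene carbon C8.

What becomes of the bonds between those two? C2-O3 rises to a double bond, and S4-C2 drops to a single bond. C8-C5 rises to a double bond, and C5-C6 drops to a single bond. At C2 the doubly bonded partner changes from S4 to O3. At C5 it changes from C6 to C8.

Which atoms take part, and how do they connect? There are six: S4, C2, O3, C8, C5 and C6. Along the chain of the reactant, S4 is joined to C2, C2 to O3, O3 to C8, and C8 to C5, with C5 joined to C6. The new bond S4-C6 links the two ends of that chain. Neither drawn molecule contains a ring. At the saddle point the reacting atoms form a ring of six atoms, lying roughly as in the chair form of cyclohexane, not as in its boat form.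

Where do the two groups stand among these atoms? Each stands on the middle atom of a three-atom unit: the methoxy group on C5, between C6 and C8, and the dimethylamino group on C2, between S4 and O3. C6 and C8, the carbons at which a bond forms and a bond breaks, carry hydrogens and no other group.

A bond's progress is the share made of its change in Wiberg bond order from end to end of the path; the energies, electronic, in the gas phase, at B3LYP-D3(BJ)/def2-SVP, count from the minimum at the reactant end of the path. 31.8 kcal/mol is the barrier, -1.7 kcal/mol the reaction energy. At the saddle point S4-C6 measures 2.60 Å (bond order 0.29) and O3-C8 measures 1.96 Å (bond order 0.38).

The 205 steps of its class, computed alike, have a median of 42% for how far the two forming and breaking bonds have come at the saddle point, and eight of ten lie between 40% and 44%; here it is 44% on the mean: this step lies at the upper edge of that span, within a point of its end. These steps split at their median reaction energy, -11.7 kcal/mol: the more downhill half has its saddle points at a median of 41%, the other half at 43%: 2 points apart, the more downhill half the less far along, but step by step the tie is weak (a correlation of +0.47 between reaction energy and progress; under +0.50): in this class the two halves do not part clearly; this step is of the less downhill half. Its class beside two others computed alike, in the order of their median reaction energies; each gives that median and the median of how far the bonds have come at the saddle points: a 1,5-electrocyclisation of an N-vinyl nitrile imine, 108 steps: -39.9 kcal/mol, 26%; this step's class, 205 steps: -11.7 kcal/mol, 42%; a [2+2] cycloreversion of a beta-lactone to a ketene and a carbonyl compound, 167 steps: +25.3 kcal/mol, 62%. Of every 100 steps of this step's class 0 have the bond in S4-C6's place further along at the saddle point, 77 the one in O3-C8's place, and in 23 the two are level or no call can be made; in this step O3-C8 is the further along. A next step of this step's class has 2 points to allow for around the class's median: eight of ten or more of its steps keep within that. At the more reliable ωB97M-V/def2-TZVP the median reaction energy for the 1,5-electrocyclisation of an N-vinyl nitrile imine would be about -51 kcal/mol in place of -39.9 kcal/mol.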